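Question: for the step `O(C[CH:5]=[CH2:7])c1c2C(Nc3c(ccnc3N(c2nc[c:3]1)C1CC1)C)=O>>c12N(C3CC3)c3c(c(C)ccn3)NC(=O)c2c2OC[CH:5][CH2:7][c:3]2cn1`, which bonds change, how long is the forming bond at the saddle point, how large is the barrier, and where does the step end?

C3 is the ring carbon with the open valence, and it bears no hydrogen as drawn. One of its ring neighbours carries a hydrogen and is bonded to the ring nitrogen; the other carries the oxygen of the allyl group. Along that chain come the oxygen, a methylene, then C5 and C7. C7 is the methylene end of the double bond, and C5 is its inner carbon. Comparing the two drawn sides, C7-C3 forms and no drawn bond breaks. C7-C5 falls to a single bond, and in the product C5 carries the open valence. The oxygen and its methylene tie the allyl group to the ring, so the new bond closes a ring. The reaction is a six-membered ring closure by an aryl radical onto an allyl group.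

How far apart are C7 and C3 at the saddle point, and what has become of the double bond between C7 and C5? The computation returns C7-C3 at 2.33 Å at the transition state, alongside a C7-C5 distance of 1.35 Å at the transition state. The reactant has C7-C5 of length 1.32 Å at the path's reactant end. The optimised product has C7-C3 of length 1.51 Å in the path's last minimum and a C7-C5 distance of 1.48 Å at the product end of the path.

How high does the barrier lie, and where does the step end in energy? Throughout, the zero is the starting minimum, in gas-phase electronic energy. Behind the geometries and energies stands the neural network potential OrbMol v2. The ring closure has a 5.5 kcal/mol barrier. For the whole step, the computation shows a reaction energy of -40.0 kcal/mol, between the path's two minima. The barrier belongs to one initial conformer. The potential imitates ωB97M-V/def2-TZVPD.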